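`c1(cc2[nH][c:5](c(c2c(c1)OC)-c1ccc(Br)cc1)[C:2](=O)[C:3](=[O:1])[N:7]1[CH2:4]CC[CH2:6]1)OC`
`c1scnc1C(=O)N1CCN(C2[CH2:13][N:11]([CH2:9]2)[C:10](=[O:8])[c:12]2ccc3n(-c4ccc(cc4)F)ccc3c2)CC1`

An indole core, its benzene ring bearing methoxy groups, carries a bromophenyl ring on one pyrrole carbon and, on the neighbouring carbon C5, a chain of adjacent carbonyl groups that ends in a pyrrolidine ring: `c1(cc2[nH][c:5](c(c2c(c1)OC)-c1ccc(Br)cc1)[C:2](=O)[C:3](=[O:1])[N:7]1[CH2:4]CC[CH2:6]1)OC`, case A. Another indole, with a fluorophenyl ring on its nitrogen, is bonded through C12 of its benzene ring to a carbonyl group on the nitrogen of an azetidine ring, and that ring leads through a piperazine ring to a thiazole carbonyl group: `c1scnc1C(=O)N1CCN(C2[CH2:13][N:11]([CH2:9]2)[C:10](=[O:8])[c:12]2ccc3n(-c4ccc(cc4)F)ccc3c2)CC1`, case B. In both drawings the moving bond joins a carbonyl carbon to the nitrogen of a saturated ring. The step, each time, is a turn about the bond from carbon to nitrogen in a tertiary amide. The surroundings differ: N7 lies in the pyrrolidine ring and C3 is bonded to the carbonyl carbon C2, whereas N11 lies in the azetidine ring and C10 is bonded to the aromatic carbon C12. Both geometries and energies were produced by OrbMol v2 (a neural network potential). At the start C6 of case A stands on the side of O1, and at the end C4 does. The drawing makes C6 and C4 of case A equivalent: the two ends differ only in how the rest is folded. At the start the dihedral angle O1-C3-N7-C4 of case A is about 175°, at the saddle point 63°, at the end about 0°; the torsion O1-C3-N7-C6 of case A is about 0° at the start, -55° in the transition state and about -175° at the end. At the saddle point C6 and C4 of case A straddle the carbonyl plane and lean toward O1. C3-N7 of case A goes from 1.34 Å at the start to 1.42 Å in the transition structure and to 1.34 Å at the end, and the total of the bond angles around N7 of case A reads about 330° at the transition state, against 360° at the start and 360° at the end. At the start C3-O1 of case A is 1.23 Å, at the saddle point 1.21 Å, at the end 1.23 Å. The group joined through C2-C3 of case A turns as well: the departure from flat about C2-C3 of case A is about 35° at the start, about 40° at the saddle and about 30° at the end. The potential aims to copy ωB97M-V/def2-TZVPD. The azetidine compound goes through the same kind of exchange. The side of O8 of case B is held by C13 at the start and by C9 at the end. The drawing makes C13 and C9 of case B equivalent: the two ends differ only in how the rest is folded. At the transition state C10-N11 of case B comes to 1.44 Å; it is 1.37 Å at the start and 1.37 Å at the end. The group joined through C10-C12 of case B turns as well. The measure is gas-phase electronic energy, from the starting form. The computation finds a saddle point 23.0 kcal/mol above the start for case A and a barrier of 15.5 kcal/mol for case B. A single starting conformer stands behind each barrier. End minus start of case A comes to 0.3 kcal/mol, and the two count as level. Each molecule has a single computed saddle point here, and more may exist. Counted from the start, the final form of case B is 4.1 kcal/mol higher. Case A has the higher barrier, 7.5 kcal/mol above that of case B. Pyrrolidine stands against azetidine at the nitrogen, and a carbonyl group against an indole at the carbon. These are different molecules, so a gap in barrier need not come from the axis alone.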